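`N#Cc1ccc([C@@H]2C[C:5](=[O:7])c3cc(Br)cc(Br)c3N2)cc1.[IrH+:4]<-1<-2<-3<-45(<-[NH2:3]CC[N:1]5S(C)(=O)=O)<-[c-]5([c]4(C)[c]3(C)[c]1([c]52C)C)C`

My organic partner is a dibromo quinolinone carrying a cyanophenyl group, a ketone with O7 on C5, and it is tied to the metal by no drawn bond. Here are the ketone and the iridium hydride complex: `N#Cc1ccc([C@@H]2C[C:5](=[O:7])c3cc(Br)cc(Br)c3N2)cc1.[IrH+:4]<-1<-2<-3<-45(<-[NH2:3]CC[N:1]5S(C)(=O)=O)<-[c-]5([c]4(C)[c]3(C)[c]1([c]52C)C)C>>N#Cc1ccc([C@@H]2C[C@@H:5]([OH:7])c3cc(Br)cc(Br)c3N2)cc1.[Ir+:4]<-1<-2<-3<-45([NH:3]CC[N:1]5S(=O)(=O)C)<-[c]5([c]4(C)[c]3([c-]1([c]25C)C)C)C`. At the start and at the end the two molecules lie together as a single complex. The source of the coordinates and energies is the neural network potential OrbMol v2. I read the metal next. At the start Ir4 holds pentamethylcyclopentadienyl and a mesylated ethylenediamine. H4 sits on Ir4, and H3 sits on N3. The charges drawn on the metal and on its ring cancel, and the complex is neutral. As drawn, C5-H4 and O7-H3 form while Ir4-H4 and N3-H3 break. As drawn, the step is a transfer of two hydrogens, one from iridium and one from nitrogen, to a carbonyl group. The aromatic ring on C5 faces the ring ligand of Ir4, and the opposite arrangement was not computed.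

The forecaster saw the drawing, the kind of step, the method and a note on the starting form, but no number. The forecaster took the methylated ring ligand to push density onto iridium and make H4 strongly hydridic, with the mesyl group on N1 drawing some of it back and helping to stabilise the metal-amide centre of the product. It judged N3-H3 an acidic donor already hydrogen-bonded to O7, and it expected a concerted but uneven move, with the hydride leading and the proton following late. The ketone seemed a weak acceptor, since the ring nitrogen fed the carbonyl through the aromatic ring, though the bromines partly offset this and the aryl ring on C5 promised attractive contact. With the pre-organised complex as the reference, the forecaster judged the barrier modest. Reduction gave up carbonyl conjugation and a strong metal-hydride bond in exchange for carbon-hydrogen and oxygen-hydrogen bonds, and the alcohol probably stayed hydrogen-bonded to the amide nitrogen, so the step seemed slightly uphill. The forecaster reasoned that this pointed to a somewhat late saddle point, with C5-H4 still well stretched and Ir4-H4 lengthened modestly.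

Now I open the results. Where does H4 go? Ir4-H4 is 1.60 Å in the first minimum and 1.94 Å in the transition structure. The guess for Ir4-H4 at the saddle point, 1.75 Å, was 0.19 Å too short. And on the carbon side? C5-H4 is 1.25 Å in the transition structure and 1.10 Å in the second minimum. The guess of 1.50 Å for C5-H4 at the transition state lay 0.25 Å too long. What of the proton? N3-H3 is 1.02 Å in the first minimum and 1.14 Å in the transition state. O7-H3 is 0.98 Å in the second minimum. At the saddle point the hydride lies nearer to carbon than to the metal but still bridges both, and the proton is on the move. No length is given for O7-H3 at the saddle point, where the method is less sure. At the transition state the angle N3-H3-O7 comes to 165°. Does the rest of the frame answer? O7-C5 measures 1.32 Å in the transition structure, against 1.22 Å in the first minimum and 1.40 Å in the second minimum. Ir4-N3 runs from 2.15 Å through 2.10 Å in the transition state to 2.00 Å. Ir4-N1 goes from 2.13 Å through 2.08 Å at the transition state to 2.01 Å.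

OrbMol v2 approximates ωB97M-V/def2-TZVPD, and a small network trained at this level on similar steps corrected the electronic energies. How much does the step cost? Energies are gas-phase electronic energy, counted from the starting form. The path crosses a saddle point 23.3 kcal/mol above the start. Only one starting conformer and arrangement of the partners was followed. The guess of 11.0 kcal/mol for the barrier lay 12.3 kcal/mol too low. The end lies 8.0 kcal/mol above the start. For end minus start the forecast came to 3.0 kcal/mol, 5.0 kcal/mol too low. Zero-point energy is not part of the electronic energies, and a hydrogen moves in this step. The earlier and later steps of the cycle were not computed.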